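We write the step on the board and look first at what sits on the reacting atoms: `C[c:1]1[n:3][cH:9][cH:6][n:8][n:11]1.CO/[CH:2]=[CH:7]/C=O>>CO[C@H:2]1[C@H:6]2[CH:9]=[N:3][C@:1](C)([N:11]=[N:8]2)[C@@H:7]1C=O`. In the six-membered ring on the left, C1 carries the methyl group and has N3 and N11 as ring neighbours, while C6 carries a hydrogen and has C9 and N8 as ring neighbours. In the alkene, C2 carries the methoxy group, C7 carries the aldehyde group, and these two carbons share the double bond. Across the arrow, C1-C7 and C6-C2 form. In the drawn product, C7-C2 drops to a single bond, and N11-N8 and N3-C9 each rise to a double bond. The step drawn here, read from left to right, is a Diels-Alder reaction of an azine with an alkene or allene.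

How high is the saddle point above the two separated molecules, and how far does that number differ from level to level? And what does the reaction energy come to at each level? The saddle point and the minima on both sides are optimised at B3LYP-D3(BJ)/def2-SVP, and every other level here is a single point on those geometries. For the numbers that come, here the level is B3LYP-D3(BJ)/def2-SVP in the gas phase, energies are told in electronic energy and a barrier is measured from the separated molecules, save where something else is named.

On the structures as optimised, the calculation arrives at a 23.5 kcal/mol barrier in electronic energy above the separated molecules at B3LYP-D3(BJ)/def2-SVP in the gas phase. We keep those geometries and change the basis set, and the board gets a 23.0 kcal/mol barrier in electronic energy above the separated molecules at B3LYP-D3(BJ)/6-31G(d)//B3LYP-D3(BJ)/def2-SVP in the gas phase. Staying with that basis set, we write down a 21.6 kcal/mol barrier in electronic energy above the separated molecules at M06-2X/6-31G(d)//B3LYP-D3(BJ)/def2-SVP in the gas phase. Back on the basis set of the geometry's own level, the next entry is a 19.0 kcal/mol barrier in electronic energy above the separated molecules at PBE0-D3(BJ)/def2-SVP//B3LYP-D3(BJ)/def2-SVP in the gas phase. The remaining entry has a basis set of its own, and there we find a 26.6 kcal/mol barrier in electronic energy above the separated molecules at ωB97X-D/6-311+G(d,p)//B3LYP-D3(BJ)/def2-SVP in the gas phase.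

Now the two ends of the path: what separates the relaxed product from the relaxed reactants? The geometry's own level returns a reaction energy that comes to -1.5 kcal/mol in electronic energy between the separate, relaxed molecules of the two sides at B3LYP-D3(BJ)/def2-SVP in the gas phase. The second line on the board carries a reaction energy that comes to -2.2 kcal/mol in electronic energy between the separate, relaxed molecules of the two sides at B3LYP-D3(BJ)/6-31G(d)//B3LYP-D3(BJ)/def2-SVP in the gas phase. The third carries a reaction energy that comes to -9.2 kcal/mol in electronic energy between the separate, relaxed molecules of the two sides at M06-2X/6-31G(d)//B3LYP-D3(BJ)/def2-SVP in the gas phase. On the fourth line we have a reaction energy that comes to -10.3 kcal/mol in electronic energy between the separate, relaxed molecules of the two sides at PBE0-D3(BJ)/def2-SVP//B3LYP-D3(BJ)/def2-SVP in the gas phase. The list closes with a reaction energy that comes to -5.4 kcal/mol in electronic energy between the separate, relaxed molecules of the two sides at ωB97X-D/6-311+G(d,p)//B3LYP-D3(BJ)/def2-SVP in the gas phase.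

How far does each level stand from the geometry's own level on the barrier? We go through them in the same order. With B3LYP-D3(BJ)/def2-SVP as the reference, B3LYP-D3(BJ)/6-31G(d)//B3LYP-D3(BJ)/def2-SVP moves the barrier, counted from the separated molecules, by no more than 0.5 kcal/mol, in electronic energy in the gas phase: the two values count as about the same. On the line below, with B3LYP-D3(BJ)/def2-SVP as the reference, M06-2X/6-31G(d)//B3LYP-D3(BJ)/def2-SVP gives a barrier, counted from the separated molecules, that is 1.9 kcal/mol lower, in electronic energy in the gas phase. Under that, with B3LYP-D3(BJ)/def2-SVP as the reference, PBE0-D3(BJ)/def2-SVP//B3LYP-D3(BJ)/def2-SVP gives a barrier, counted from the separated molecules, that is 4.5 kcal/mol lower, in electronic energy in the gas phase. And for the final name on our list, with B3LYP-D3(BJ)/def2-SVP as the reference, ωB97X-D/6-311+G(d,p)//B3LYP-D3(BJ)/def2-SVP gives a barrier, counted from the separated molecules, that is 3.1 kcal/mol higher, in electronic energy in the gas phase.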